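At the reactant end of the path stands `Fc1cccc([C@H:7]([O:3][CH:2]=[CH2:8])[CH:4]=[CH2:6])c1`, with every bond still as drawn. C7 carries the fluorophenyl ring, the oxygen O3 and the vinyl group made of C4 and C6. O3 in turn carries a second vinyl group, made of C2 and C8. Counting from C8 through C2, O3, C7 and C4 to C6 gives a chain of six atoms whose two ends are both terminal methylene carbons. The product, `Fc1cccc(/[CH:7]=[CH:4]/[CH2:6][CH2:8][CH:2]=[O:3])c1`, has these same six atoms connected differently. C8-C6 forms as a new carbon-carbon single bond, and O3-C7 breaks. Around them the multiple bonds shift by one position: C2-O3 rises to a double bond and gives the aldehyde, C7-C4 rises to a double bond next to the aryl ring, while C8-C2 drops to a single bond and C4-C6 drops to a single bond. At the transition state the reacting atoms form a ring of six atoms in a chair shape.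

The drawn structures leave several matters open. Do the one bond that forms and the one that breaks change together, or one after the other? Where on the path does the transition state lie, and how high is it? How does the energy stand once the new bond is made?

Two conventions are needed to follow the path: charges are IAO charges and bond orders are Wiberg bond orders in the IAO basis, and what follows is electronic energy at B3LYP-D3(BJ)/def2-SVP in the gas phase wherever nothing else is named, with each barrier counted from the minimum at the reactant end of the path.

The place to look at the start is the distance between the two methylene ends and the state of the ether linkage at C7: at 3% of the stretch of the path in which the bonds change the electronic energy at B3LYP-D3(BJ)/def2-SVP in the gas phase is 10.7 kcal/mol above the minimum at the reactant end of the path, with C8-C6 at 2.88 Å (bond order 0.03), O3-C7 at 1.48 Å (0.86).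

The next thing to look at is the top of the profile. The transition state lies at 42% of the stretch of the path in which the bonds change. For its height, the calculation gives a barrier of 22.8 kcal/mol in electronic energy above the minimum at the reactant end of the path at B3LYP-D3(BJ)/def2-SVP in the gas phase. A single-point evaluation on the same geometries yields a barrier of 29.0 kcal/mol in electronic energy above the minimum at the reactant end of the path at ωB97M-V/def2-TZVP//B3LYP-D3(BJ)/def2-SVP in the gas phase.

The question of sequence concerns the two sigma bonds at opposite sides of the six-membered ring. As to that, along the path O3-C7 changes before C8-C6.

What remains is the product end, where the matters of interest are the length of the new carbon-carbon link, the separation of the oxygen from the carbon it has left, and the energy relative to the starting minimum: at 99% of the stretch of the path in which the bonds change the electronic energy at B3LYP-D3(BJ)/def2-SVP in the gas phase is 8.6 kcal/mol below the minimum at the reactant end of the path, with C8-C6 at 1.63 Å (bond order 0.92), O3-C7 at 2.43 Å (0.03).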